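What sits at the reacting atoms can be read from the reaction as drawn: `c1ccc([CH:9]=[N+:6]=[N-:8])cc1.C[C:5]1=[CH:4]C(=O)OC1=O>>C[C@:5]12C(=O)OC(=O)[C@H:4]1[N:8]=[N:6][C@H:9]2c1ccccc1`.

As drawn, from left to right, this step is a 1,3-dipolar cycloaddition of a diazo compound to an alkene.

Which atoms does each molecule bring? One reactant is phenyldiazomethane, `[N-:8]=[N+:6]=[CH:9]c1ccccc1`, with a chain of three atoms, C9, N6 and N8. C9 carries the phenyl ring and one hydrogen. N6 bears a formal positive charge and N8 a formal negative charge.

The other reactant, `C[C:5]1=[CH:4]C(=O)OC1=O`, is a cyclic anhydride with a ring of five atoms, and C5 and C4 are its two alkene carbons. C5 bears a methyl group and C4 bears a hydrogen. Each of the two stands next to a carbonyl carbon of the anhydride.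

Which atoms become joined? Two bonds form, C9-C5 and N8-C4. The phenyl-bearing carbon is bonded to the methyl-bearing carbon, and the end nitrogen to the hydrogen-bearing carbon.

What becomes of the double bonds at those atoms? C9-N6 drops to a single bond. C5-C4 drops to a single bond as well. The formal charges on N6 and N8 are absent from the product, where a double bond joins these two nitrogens.

What stands on the product side? It is one molecule, `C[C@:5]12C(=O)OC(=O)[C@H:4]1[N:8]=[N:6][C@H:9]2c1ccccc1`. The new ring of five atoms, C9, C5, C4, N8 and N6, shares the C5-C4 bond with the anhydride ring. C5, C4 and C9 are drawn as stereocentres with a defined configuration, and C5 has four non-hydrogen neighbours.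

Everything here is at B3LYP-D3(BJ)/def2-SVP in the gas phase, the geometries and harmonic frequencies too; throughout this class two molecules become one; a reaction energy here is the product side's energy less the reactant side's, taken between the separate, relaxed molecules of the two sides; 298.15 K, every species an ideal gas at 1 atm. A correction of +18.2 kcal/mol leads from this step's reaction energy of -21.3 kcal/mol in electronic energy to -3.1 kcal/mol in free energy. Two molecules end as one, so free motion has turned into vibration: the entropy term alone comes to +15.2 kcal/mol; beside the entropy term stands +3.0 kcal/mol of zero-point energy and thermal enthalpy. Leaving the class aside and counting all 22,021 computed steps in which two molecules become one, none larger than 28 non-hydrogen atoms, +18.1 kcal/mol is the median correction, and from +16.1 kcal/mol to +19.7 kcal/mol lie four in five; for a step whose class is not counted, that gives: electronic reaction energy plus 18.1 kcal/mol, margin 2.0 kcal/mol. The margin is too narrow for some kinds of joining, though, whose correction is only about 15 kcal/mol. Among 719 counted steps of this class the median correction is +18.4 kcal/mol; +17.2 kcal/mol to +19.5 kcal/mol holds four in five; the step told here stands inside that range. The finer rule puts the reaction energy in free energy of a further step of the class at its electronic reaction energy plus 18.4 kcal/mol, margin 1.2 kcal/mol (how far that range reaches from its median); what the margin covers is the correction's spread, not the error of a reaction energy. On this step, by the count of molecules alone, -21.3 kcal/mol plus 18.1 kcal/mol gives -3.2 kcal/mol, 0.1 kcal/mol from the computed -3.1 kcal/mol: inside the count's margin of 2.0 kcal/mol. The class's rule on this step: -21.3 kcal/mol plus 18.4 kcal/mol gives -2.9 kcal/mol, 0.2 kcal/mol from the computed -3.1 kcal/mol, inside the class's margin of 1.2 kcal/mol; of the two the rule by the count of molecules lands nearer. With the geometries unchanged, a better level, ωB97M-V/def2-TZVP, gives this step an electronic reaction energy of -28.4 kcal/mol.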